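An acetal carbon sits next to one end of a three-carbon chain, and an azide group sits on the other end: `C1COC(/[CH:1]=[CH:6]/[CH2:3][N:4]=[N+:8]=[N-:5])O1>>C1COC([C@@H:1]([N:5]=[N+:8]=[N-:4])[CH:6]=[CH2:3])O1`. The step drawn here, read from left to right, is a [3,3]-sigmatropic shift of an allylic azide (Winstein rearrangement). In the reactant, C1 carries one hydrogen and is bonded to the acetal carbon. That carbon belongs to a five-membered ring with two oxygens and two methylene carbons, and both oxygens are bonded to it. C6-C1 is drawn as a trans double bond, and C6 carries one hydrogen. C3 is a methylene carbon, bonded to C6 and to N4, the end of the azide chain N4, N8, N5. The positive charge is drawn on N8 and the negative charge on N5. In the step, the N5-C1 bond forms and the N4-C3 bond breaks. C6-C1 drops to a single bond and C3-C6 rises to a double bond, which leaves C3 as the methylene end of a vinyl group. In the product, C1 is a stereocentre, carrying hydrogen, N5, C6 and the acetal carbon. The azide is attached through N5, and its negative charge is drawn on N4. As its zero a barrier has the reactant at its lowest located minimum; all barriers rest on electronic energies from B3LYP-D3(BJ)/def2-SVP; every structure stays as optimised in the gas phase; a solvent model changes the energy alone. For this step a barrier of 24.4 kcal/mol in the gas phase stands beside one of 23.7 kcal/mol in a conductor-like polarizable continuum model of acetonitrile; that makes a shift of -0.7 kcal/mol. Looking at all 140 counted steps of this class, eight of ten shifts lie from -2.6 kcal/mol to -0.7 kcal/mol, around a median of -1.7 kcal/mol; this step is one of the counted; it lies at the upper edge of that span. Should a further step of the class come up, the barrier in the gas phase less 1.7 kcal/mol serves as the estimate of the one in the conductor-like model of acetonitrile, in most cases within 1.0 kcal/mol, the farthest that the span runs from its median; the margin takes up the spread of the shift: how near a continuum model comes to a real solvent is another matter; more than half of the median shift is margin here (1.0 kcal/mol of 1.7 kcal/mol): the direction carries to a further step, the size much less so. Worked through for this step, 24.4 kcal/mol less 1.7 kcal/mol equals 22.7 kcal/mol, beside 23.7 kcal/mol computed in the conductor-like model of acetonitrile; the two lie 1.0 kcal/mol apart, inside the margin; without the 1.7 kcal/mol of the rule the gap is 0.7 kcal/mol, the smaller of the two: here the 1.7 kcal/mol takes the estimate further off.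

How often such an estimate holds was counted on some computed cases of the class; for further cases it may hold less often.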